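I look at `CC[S@@:4](=O)[O:3][CH2:1][C:5]#[C:9]c1cccc(F)c1>>CC[S:4](=O)(=[O:3])[C:9](c1cccc(F)c1)=[C:5]=[CH2:1]` and begin with the bonds: C9-S4 has to form and C1-O3 has to break. On the left, S4 carries the ethyl group and a second oxygen, and O3 ties S4 to the methylene carbon C1. C1 is joined to C5, C5 is triply bonded to C9, and C9 bears the fluorophenyl ring. On the right, S4 is bonded directly to C9, and O3 is doubly bonded to S4. C9-C5 is drawn double there, and C5-C1 is drawn double too, so C9, C5 and C1 make a chain of two double bonds with a methylene end. Both sides have the same atoms.

The step drawn here, read from left to right, is a [2,3] rearrangement of a propargyl sulfinate to an allenyl sulfone.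

I want the saddle point between those two ends. It and the minima on both sides were optimised at B3LYP-D3(BJ)/def2-SVP, and at that saddle point the reacting atoms form a ring of five atoms. Every other level I use is a single point on those structures. Three questions stand open. How high is the barrier at each level? How far does each level stand from the number at the geometry's own level? What does the reaction energy read at each level?

Unless something else is named, an energy here is an electronic energy at B3LYP-D3(BJ)/def2-SVP in the gas phase and a barrier is counted from the reactant at its lowest located minimum. I start there. The calculation gives a barrier that comes to 33.6 kcal/mol in electronic energy above the reactant at its lowest located minimum at B3LYP-D3(BJ)/def2-SVP in the gas phase. The step from left to right carries a 1.0 kcal/mol reaction energy in electronic energy between the reactant and the product, each at its lowest located minimum at B3LYP-D3(BJ)/def2-SVP in the gas phase.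

I take one functional after another, then one basis set after another. Next on my list stands a barrier that comes to 37.2 kcal/mol in electronic energy above the reactant at its lowest located minimum at B3LYP/def2-SVP//B3LYP-D3(BJ)/def2-SVP in the gas phase. The whole step comes with a 4.9 kcal/mol reaction energy in electronic energy between the reactant and the product, each at its lowest located minimum at B3LYP/def2-SVP//B3LYP-D3(BJ)/def2-SVP in the gas phase. Set against B3LYP-D3(BJ)/def2-SVP, B3LYP/def2-SVP//B3LYP-D3(BJ)/def2-SVP raises the barrier, counted from the reactant at its lowest located minimum, by 3.6 kcal/mol; both barriers are in electronic energy in the gas phase.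

I note that shift and turn to the one other functional in my set, which comes with a basis set of its own. The computed climb is a barrier that comes to 36.0 kcal/mol in electronic energy above the reactant at its lowest located minimum at M06-2X/6-311+G(d,p)//B3LYP-D3(BJ)/def2-SVP in the gas phase. Beside it I put a 1.9 kcal/mol reaction energy in electronic energy between the reactant and the product, each at its lowest located minimum at M06-2X/6-311+G(d,p)//B3LYP-D3(BJ)/def2-SVP in the gas phase. Set against B3LYP-D3(BJ)/def2-SVP, M06-2X/6-311+G(d,p)//B3LYP-D3(BJ)/def2-SVP raises the barrier, counted from the reactant at its lowest located minimum, by 2.4 kcal/mol; both barriers are in electronic energy in the gas phase.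

That closes the functionals. Now the basis sets, with the functional of the geometry's own level kept. In the calculation, the first of them brings a barrier that comes to 31.1 kcal/mol in electronic energy above the reactant at its lowest located minimum at B3LYP-D3(BJ)/6-31G(d)//B3LYP-D3(BJ)/def2-SVP in the gas phase. For the whole step there is a -3.1 kcal/mol reaction energy in electronic energy between the reactant and the product, each at its lowest located minimum at B3LYP-D3(BJ)/6-31G(d)//B3LYP-D3(BJ)/def2-SVP in the gas phase. Set against B3LYP-D3(BJ)/def2-SVP, B3LYP-D3(BJ)/6-31G(d)//B3LYP-D3(BJ)/def2-SVP lowers the barrier, counted from the reactant at its lowest located minimum, by 2.5 kcal/mol; both barriers are in electronic energy in the gas phase.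

One basis set remains. Its computed climb is a barrier that comes to 27.4 kcal/mol in electronic energy above the reactant at its lowest located minimum at B3LYP-D3(BJ)/def2-TZVP//B3LYP-D3(BJ)/def2-SVP in the gas phase. The whole step comes with a -12.4 kcal/mol reaction energy in electronic energy between the reactant and the product, each at its lowest located minimum at B3LYP-D3(BJ)/def2-TZVP//B3LYP-D3(BJ)/def2-SVP in the gas phase. Set against B3LYP-D3(BJ)/def2-SVP, B3LYP-D3(BJ)/def2-TZVP//B3LYP-D3(BJ)/def2-SVP lowers the barrier, counted from the reactant at its lowest located minimum, by 6.2 kcal/mol; both barriers are in electronic energy in the gas phase. Outside that comparison, ωB97M-V/def2-TZVP, which benchmarks usually find more accurate, gives this step a barrier of 27.6 kcal/mol and a reaction energy of -11.6 kcal/mol on the same geometries. In electronic energy the step is therefore downhill, not uphill.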